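Take the two molecules as drawn, and look at what sits on the atoms that will react. In `C[Si](C)(C)[CH:3]=[N+:4]=[N-:7]` the carbon C3 carries a trimethylsilyl group and one hydrogen. It is joined to N4, which bears the positive formal charge, and the chain ends at N7, which bears the negative one. In `COC[CH:9]=[CH2:1]` the double bond runs between C9 and C1. C9 carries the methoxymethyl group, and C1 is the methylene end.

What has to happen? C3 and N7, the two ends of the chain, each take a new bond to one carbon of the double bond, and a ring of five atoms closes. C9-C1 drops to a single bond, and so does C3-N4. Two bonds form, but which two? You have two answers. In path 4 and path 3, C3-C9 and N7-C1 form, as in `C[Si](C)(C)[CH:3]=[N+:4]=[N-:7].COC[CH:9]=[CH2:1]>>COC[C@@H:9]1[C@@H:3]([Si](C)(C)C)[N:4]=[N:7][CH2:1]1`. The silyl and methoxymethyl groups then stand on neighbouring ring carbons. In path 1 and path 2, C3-C1 and N7-C9 form, as in `C[Si](C)(C)[CH:3]=[N+:4]=[N-:7].COC[CH:9]=[CH2:1]>>COC[C@H:9]1[N:7]=[N:4][C@H:3]([Si](C)(C)C)[CH2:1]1`. Now the ring methylene C1 stands between the two groups. Within each pair the bonds are the same and the stereochemistry differs: path 4 leads to `COC[C@H]1CN=N[C@@H]1[Si](C)(C)C` and path 3 to `COC[C@H]1CN=N[C@H]1[Si](C)(C)C`, while path 1 leads to `COC[C@@H]1C[C@@H]([Si](C)(C)C)N=N1` and path 2 to `COC[C@H]1C[C@@H]([Si](C)(C)C)N=N1`.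

What would you forecast from these structures alone? The forecaster reasoned that the way round of the addition should matter most. The forecaster reasoned that the nucleophilic carbon end of the dipole would seek the open methylene end of the alkene. It reasoned that path 3 and path 4 would suffer from the two groups sitting on adjacent carbons, and it expected a less favourable orbital match there. The forecaster mistook path 2 and path 3 for the trans members of their pairs, though their drawn products are the cis ones. The forecaster expected that the trans member would have the lower barrier in each pair. The forecaster thought that this effect would be small for groups one ring carbon apart and serious for adjacent groups. The forecaster expected that path 2 would have the lowest barrier, that path 1 would come just above it, that path 3 would come next and that path 4 would be the highest.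

What follows is electronic energy at ωB97M-V/def2-TZVP on geometries from B3LYP-D3(BJ)/def2-SVP in the gas phase wherever nothing else is named, with each barrier counted from the separated molecules. The blind forecast that the barriers would rise in the order path 2, path 1, path 3 and path 4 does not hold: in rising order of the barrier in electronic energy above the separated molecules at ωB97M-V/def2-TZVP//B3LYP-D3(BJ)/def2-SVP in the gas phase: path 4, 16.0 kcal/mol; path 1, 17.3 kcal/mol, and path 2, 17.6 kcal/mol, about the same; path 3, 18.7 kcal/mol.

Now go to the transition states, path by path. What do the two forming bonds look like? Bond orders are Wiberg bond orders in the IAO basis, at B3LYP-D3(BJ)/def2-SVP. On path 4 you find lengths of 2.21 Å for C3-C9 and 2.23 Å for N7-C1 at the transition state of path 4. C3-C9 has covered 38% of the way to its product bond order, and N7-C1 has covered 34% of the way to its product bond order. C3-C9 and N7-C1 are about equally far along at the transition state of path 4.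

Turn to the other pairing. The transition state of path 1 has lengths of 2.21 Å for C3-C1 and 2.24 Å for N7-C9 at the transition state of path 1. C3-C1 has covered 39% of the way to its product bond order, and N7-C9 has covered 32% of the way to its product bond order. Path 2 forms the same two bonds, and its transition state has lengths of 2.17 Å for C3-C1 and 2.27 Å for N7-C9 at the transition state of path 2. C3-C1 has covered 41% of the way to its product bond order, and N7-C9 has covered 33% of the way to its product bond order.

Path 3 brings you back to C3-C9 and N7-C1, with lengths of 2.24 Å for C3-C9 and 2.18 Å for N7-C1 at the transition state of path 3. C3-C9 has covered 39% of the way to its product bond order, and N7-C1 has covered 36% of the way to its product bond order. C3-C9 and N7-C1 are about equally far along at the transition state of path 3.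

Where do these saddle points sit along the way? The transition state is early in all four paths. How wide is the window of barriers? The series spans a range of 2.7 kcal/mol between the lowest and the highest value of the barrier in electronic energy above the separated molecules at ωB97M-V/def2-TZVP//B3LYP-D3(BJ)/def2-SVP in the gas phase in the series.

Now set path 4 beside path 1. Path 4 is favoured over path 1, of the paths computed. In numbers, the barrier in electronic energy above the separated molecules at ωB97M-V/def2-TZVP//B3LYP-D3(BJ)/def2-SVP in the gas phase of path 1 lies 1.3 kcal/mol above that of path 4.

What about the products? In rising order of the reaction energy in electronic energy between the separate, relaxed molecules of the two sides at ωB97M-V/def2-TZVP//B3LYP-D3(BJ)/def2-SVP in the gas phase: path 4, -34.7 kcal/mol; path 1, -33.2 kcal/mol, and path 3, -32.8 kcal/mol, and path 2, -32.7 kcal/mol, about the same.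

One last look: what barriers does the method behind the geometries give by itself? The calculation has a barrier on path 4 of 10.8 kcal/mol in electronic energy above the separated molecules at B3LYP-D3(BJ)/def2-SVP in the gas phase and a barrier on path 1 of 12.9 kcal/mol in electronic energy above the separated molecules at B3LYP-D3(BJ)/def2-SVP in the gas phase. Beside these stand a barrier on path 2 of 11.8 kcal/mol in electronic energy above the separated molecules at B3LYP-D3(BJ)/def2-SVP in the gas phase and a barrier on path 3 of 13.2 kcal/mol in electronic energy above the separated molecules at B3LYP-D3(BJ)/def2-SVP in the gas phase.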